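Two bonds have to break in `COC(=O)[C:4]1=[C:5](COC(C)=O)[N:2](C)[C:10](=[O:6])[C:8]1=[O:3]>>COC(=O)[C:4](/[C:5](COC(C)=O)=[N:2]/C)=[C:8]=[O:3].[C-:10]#[O+:6]`: N2-C10 and C10-C8. As drawn, from left to right, this step is a loss of carbon monoxide from a pyrrole-2,3-dione to an imidoylketene. No bond on the product side joins atoms that were unbonded in the reactant. Both broken bonds end at C10, which leaves with O6 as a separate molecule.

The reactant `COC(=O)[C:4]1=[C:5](COC(C)=O)[N:2](C)[C:10](=[O:6])[C:8]1=[O:3]` is built on a five-membered ring of N2, C5, C4, C8 and C10. C10 and C8 are neighbouring ring carbons, and each carries an exocyclic oxygen by a double bond: O6 on C10 and O3 on C8. C4 and C5 are joined by the ring's carbon-carbon double bond. Outside the ring, N2 bears a methyl group, C4 a methyl ester group and C5 an acetoxymethyl group, attached through its methylene end.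

The product side holds two molecules. Carbon monoxide `[C-:10]#[O+:6]` consists of C10 and O6 alone. The C10-O6 bond, double in the ring, is drawn triple here, with a formal negative charge on C10 and a formal positive charge on O6. The other product, `C/[N:2]=[C:5](\COC(C)=O)[C:4](=[C:8]=[O:3])C(=O)OC`, is open-chain, and its former ring atoms form the sequence N2, C5, C4, C8. N2-C5 rises to a double bond, which makes an imine unit. C4-C5 drops to a single bond. C8-C4 rises to a double bond. C8 then has two double bonds, one to C4 and one to O3, and these three atoms make up the ketene unit.

A reaction energy is the difference between the separate, relaxed molecules of the two sides; the energies are electronic, in the gas phase; both levels are run on one set of geometries, from B3LYP-D3(BJ)/def2-SVP. This step's reaction energy reads 40.1 kcal/mol at B3LYP-D3(BJ)/def2-SVP and 31.1 kcal/mol at B3LYP-D3(BJ)/def2-TZVP: the reaction energy shifts by -9.0 kcal/mol. Within the class, over 226 counted steps, the median shift is -9.1 kcal/mol, with eight of ten between -9.6 kcal/mol and -8.5 kcal/mol; among those counted, this step lies inside that span. As to a further step of the class, the reaction energy at B3LYP-D3(BJ)/def2-TZVP is estimated as the one at B3LYP-D3(BJ)/def2-SVP less 9.1 kcal/mol; the margin is 0.6 kcal/mol (how far the span above reaches from its median); the margin is on the shift between the two levels alone, not on how accurate either level is. This step by the rule: 40.1 kcal/mol less 9.1 kcal/mol comes to 31.0 kcal/mol, where B3LYP-D3(BJ)/def2-TZVP gives 31.1 kcal/mol; 0.1 kcal/mol apart, inside the margin.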